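`[Br-:9].C[N+:5](C)(Cc1ccc(C#N)cc1)[CH3:2]`

Look first at the carbon under attack. C2 is a methyl carbon with three hydrogens, and its fourth bond goes to N5. N5 carries a formal positive charge and four carbon groups: C2, two further methyl groups and a benzyl group whose ring bears a cyano group para to the benzylic carbon. The attacking partner is a free bromide, Br9, with one negative charge.

Which bonds must change? The reaction as drawn is `[Br-:9].C[N+:5](C)(Cc1ccc(C#N)cc1)[CH3:2]>>[Br:9][CH3:2].C[N:5](C)Cc1ccc(C#N)cc1`. As drawn, from left to right, this step is a bimolecular nucleophilic substitution at an onium salt by an anion. Br9-C2 forms and C2-N5 breaks. The positive charge on N5 and the negative charge on Br9 are both gone on the right-hand side, where two neutral molecules stand.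

How high is the saddle point between the two sides, and what does its height mean? Energies are given in electronic energy at ωB97M-V/def2-TZVP//B3LYP-D3(BJ)/ma-def2-SVP (with p functions on hydrogen) in a conductor-like polarizable continuum model of acetonitrile and a barrier is counted from the separated molecules, unless something else is named; the geometries were optimised in that medium too. The saddle point of this step carries a barrier of 33.8 kcal/mol in electronic energy above the separated molecules at ωB97M-V/def2-TZVP//B3LYP-D3(BJ)/ma-def2-SVP (with p functions on hydrogen) in a conductor-like polarizable continuum model of acetonitrile.

From where else can the count start? The two partners also form a complex, a minimum of its own at the reactant end of the path. The same saddle point has a barrier of 37.2 kcal/mol in electronic energy above the complex of the two partners at ωB97M-V/def2-TZVP//B3LYP-D3(BJ)/ma-def2-SVP (with p functions on hydrogen) in a conductor-like polarizable continuum model of acetonitrile.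

How far apart do the two zeros lie? Counted from the complex of the two partners the barrier in electronic energy at B3LYP-D3(BJ)/ma-def2-SVP (with p functions on hydrogen) in a conductor-like polarizable continuum model of acetonitrile is 2.8 kcal/mol higher than counted from the separated molecules. One caution: in a basis of this size each partner borrows the other's basis functions once the two are close, which lowers the complex and the transition state by a few kcal/mol against the separated molecules (basis-set superposition).

What becomes of the barrier when the structures stay as they are and the method changes? Level after level on the same structures (the saddle point and the minima on both sides, from B3LYP-D3(BJ)/ma-def2-SVP (with p functions on hydrogen)), the barrier in electronic energy above the separated molecules in a conductor-like polarizable continuum model of acetonitrile reads 31.8 kcal/mol at B3LYP-D3(BJ)/ma-def2-SVP (with p functions on hydrogen), 29.2 kcal/mol at B3LYP-D3(BJ)/def2-TZVP, 31.3 kcal/mol at PBE0-D3(BJ)/def2-TZVP, 35.4 kcal/mol at ωB97X-D/def2-TZVP and 33.8 kcal/mol at ωB97M-V/def2-TZVP.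

Where does the step lead once the bromide has taken the methyl group from N5? The path ends with a reaction energy of 25.9 kcal/mol in electronic energy between the minima at the two ends of the path at ωB97M-V/def2-TZVP//B3LYP-D3(BJ)/ma-def2-SVP (with p functions on hydrogen) in a conductor-like polarizable continuum model of acetonitrile. The same path carries a reaction energy of 27.8 kcal/mol in electronic energy between the minima at the two ends of the path at B3LYP-D3(BJ)/ma-def2-SVP (with p functions on hydrogen) in a conductor-like polarizable continuum model of acetonitrile.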